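`COC[C@@]1(C(=O)OC)C[C@H:9]2[N:7]=[N:4][C@@H:3]1[CH:6]=[N:2]2`

What has to be made and broken at C3-N4, at N7-C9 and at the bonds around them in `COC[C@@]1(C(=O)OC)C[C@H:9]2[N:7]=[N:4][C@@H:3]1[CH:6]=[N:2]2>>COC[C@@]1(C(=O)OC)C[CH:9]=[N:2][CH:6]=[CH:3]1.[N:4]#[N:7]`? As drawn, from left to right, this step is a retro-Diels-Alder loss of dinitrogen from the bicyclic adduct of an azine and an alkene.

What is the molecule on the left? `COC[C@@]1(C(=O)OC)C[C@@H:9]2[N:2]=[CH:6][C@H:3]1[N:4]=[N:7]2` is a bicycle with C3 and C9 as its bridgehead atoms, each carrying one hydrogen. Three bridges of two atoms join these carbons. One bridge is N4 and N7, joined by a double bond. Another runs from C3 through C6 and N2 to C9, with a double bond between C6 and N2. The third runs from C3 through an unlabelled ring carbon and an unlabelled methylene to C9.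

What sits on these atoms? The unlabelled carbon bound to C3 bears a methyl ester group and a methoxymethyl group. C6 carries one hydrogen. No atom on either side has a formal charge.

Which bonds are lost? C3-N4 breaks and N7-C9 breaks. No bond forms between atoms that were apart.

What becomes of the two nitrogens? N4-N7 rises to a triple bond. The pair is dinitrogen, `N#N`.

What becomes of the other bridge? N2-C6 drops to a single bond. C3-C6 rises to a double bond, and C9-N2 rises to a double bond.

What is the second product? `COC[C@]1(C(=O)OC)[CH:3]=[CH:6][N:2]=[CH:9]C1` is a single six-membered ring. Its atoms run N2, C6, C3, the substituted carbon, the methylene and C9, and N2 is its one nitrogen.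

All energies are electronic energies in the gas phase; by reaction energy is meant the difference between the separate, relaxed molecules of the two sides; only the level of the energy changes: the geometries are those of B3LYP-D3(BJ)/def2-SVP. This step's reaction energy reads -30.5 kcal/mol at B3LYP-D3(BJ)/def2-SVP and -33.8 kcal/mol at ωB97M-V/def2-TZVP; that is a shift of -3.3 kcal/mol. Among the 538 steps counted for this class, the same change of level shifts the reaction energy by -3.1 kcal/mol in the median, by -3.6 kcal/mol to -2.4 kcal/mol in eight of ten; among those counted, this step lies inside that span. With a further step of this class in hand, the estimate of the reaction energy at ωB97M-V/def2-TZVP is the value at B3LYP-D3(BJ)/def2-SVP less 3.1 kcal/mol, usually to within 0.7 kcal/mol, that span's farthest reach from its median; such a margin covers the move from one level to the other and says nothing of the error left at the second. Applied to this step, the rule turns -30.5 kcal/mol into -33.6 kcal/mol (less 3.1 kcal/mol), against -33.8 kcal/mol at ωB97M-V/def2-TZVP; the difference, 0.2 kcal/mol, is inside the margin.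

How often such an estimate holds was counted on some computed cases of the class; for further cases it may hold less often.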